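`COC(=O)[C:5](C)=[N+:6]=[N-:7].C/[N:3]=[CH:2]/CC(F)F`

The bonds to be made are C5-C2 and N7-N3, in `COC(=O)[C:5](C)=[N+:6]=[N-:7].C/[N:3]=[CH:2]/CC(F)F>>COC(=O)[C@:5]1(C)[N:6]=[N:7][N:3](C)[C@@H:2]1CC(F)F`. As drawn, from left to right, this step is a 1,3-dipolar cycloaddition of a diazo compound to an imine.

What has to be broken? C5-N6 drops to a single bond and C2-N3 drops to a single bond, and no bond is lost outright.

What are the two molecules? The diazo compound `COC(=O)[C:5](C)=[N+:6]=[N-:7]` has the chain C5, N6, N7, with a formal positive charge on N6 and a formal negative charge on the end atom N7. The imine `C/[N:3]=[CH:2]/CC(F)F` has its double bond between C2 and N3.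

What sits at the reacting atoms? C5 bears a methyl group and a methyl ester group, attached through the ester's carbonyl carbon. C2 bears one hydrogen and a methylene carbon, itself bonded to a carbon with two fluorine atoms and one hydrogen. N3 bears a methyl group. N7 bears nothing beyond N6.

What is new in the product `COC(=O)[C@:5]1(C)[N:6]=[N:7][N:3](C)[C@@H:2]1CC(F)F`? It has an uncharged five-membered ring of C5, N6, N7, N3 and C2, in which C5 and C2 are now stereocentres, C5 with its methyl and ester groups and C2 with its hydrogen and side chain.

Geometries from B3LYP-D3(BJ)/def2-SVP; on them electronic energies in the gas phase, barriers from the separated molecules. The barrier of this step: 23.2 kcal/mol at M06-2X/def2-TZVP; 20.7 kcal/mol at ωB97M-V/def2-TZVP; the move, -2.5 kcal/mol. The median move among 68 steps of its class computed alike is -1.8 kcal/mol; between -2.4 kcal/mol and -0.9 kcal/mol fall eight of ten moves: this step lies under the lower end of that span. On a next step computed alike the M06-2X/def2-TZVP barrier and the class's median together estimate the barrier that ωB97M-V/def2-TZVP would give, allowance 0.9 kcal/mol: no fewer than eight of ten counted steps lay within the allowance. This step's own barriers, 23.2 kcal/mol at M06-2X/def2-TZVP and 20.7 kcal/mol at ωB97M-V/def2-TZVP, differ by 2.5 kcal/mol; the class's median added gives a sum of 21.4 kcal/mol, 0.7 kcal/mol away: within the allowance; the allowance is the longer of the span's two sides from the median, so a step beyond the end nearer the median can still lie within the allowance. The 68 steps counted do not include this step.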